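Start at the reactant end of the path, with an open chain and nothing assumed about it. What has to be known first is what is joined to what, and the drawn reaction settles that: `C/[N:4]=[C:7](O)/[C:2](C)=[C:5](/C)N>>C[N:4]1[C:7](O)=[C:2](C)[C:5]1(C)N`.

In the reactant, N4 carries a methyl group and is double-bonded to C7. C7 carries a hydroxyl group and is bonded to C2. C2 carries a methyl group and is double-bonded to C5, and C5 carries a methyl group and an amino group. Walking along the chain from N4, one meets C7, C2 and C5 in that sequence.

The drawn product joins the two ends of that row. C5-N4 is the new bond, and it closes a ring of four atoms. C2-C5 drops to a single bond, C7-C2 rises to a double bond, and C7-N4 drops to a single bond. Nothing in the drawing is marked as a bond that is lost outright, and C5 ends up bonded to N4, C2, its methyl group and its amino group.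

A careful reader has to ask several things of this drawing. Where on the path does the transition state stand? How high is it? Does the path stop at an intermediate? And where does the closed ring lie in energy relative to the open chain? The drawing answers none of them, and each needs a number.

The terms come before the numbers. Barriers are counted from the minimum at the reactant end of the path; unless something else is named they are given in electronic energy, in the gas phase, at B3LYP-D3(BJ)/def2-SVP. Bond orders are Wiberg bond orders in the IAO basis and charges are IAO charges.

The atoms to watch are the two that become newly bonded, since their separation can be followed along the path. At 24% of the stretch of the path in which the bonds change the electronic energy at B3LYP-D3(BJ)/def2-SVP in the gas phase is 45.9 kcal/mol above the minimum at the reactant end of the path, with C5-N4 at 2.30 Å (bond order 0.21).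

The next thing to know is where the summit stands. The transition state lies at 39% of the stretch of the path in which the bonds change. How is that place to be read against the changes in the bonds themselves? Judged by how far the bond changes have come, the transition state is early.

The height has to be pinned down next, and a sceptic wants it from two methods. The calculation gives a 46.8 kcal/mol barrier in electronic energy above the minimum at the reactant end of the path at B3LYP-D3(BJ)/def2-SVP in the gas phase. Beside it stands a 46.3 kcal/mol barrier in electronic energy above the minimum at the reactant end of the path at ωB97M-V/def2-TZVP//B3LYP-D3(BJ)/def2-SVP in the gas phase.

Now back to the new bond. At what place on the path does C5-N4 reach the middle of its change? C5-N4 is half changed at 53% of the stretch of the path in which the bonds change.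

Is there any stop along the way, any intermediate with a minimum of its own? The path has a single stage.

Past the summit, the same pair of atoms is again the thing to look at, now that the ring is drawing shut. At 96% of the stretch of the path in which the bonds change the electronic energy at B3LYP-D3(BJ)/def2-SVP in the gas phase is 35.8 kcal/mol above the minimum at the reactant end of the path, with C5-N4 at 1.63 Å (bond order 0.80). At 96% of that stretch the path is not yet at its end: the energy there lies 5.9 kcal/mol above the minimum at the product end of the path. For the whole step there is a reaction energy of 29.9 kcal/mol in electronic energy between the minima at the two ends of the path at B3LYP-D3(BJ)/def2-SVP in the gas phase.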